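A methyl group and a hydrogen stand on sulfur, and two para-bromophenyl groups stand on silicon, in the reaction as drawn: `C[S@@H+:8][Si-:2](c1ccc(Br)cc1)c1ccc(Br)cc1>>C[S:8][SiH:2](c1ccc(Br)cc1)c1ccc(Br)cc1`. As drawn, from left to right, this step is a shift of a hydrogen from sulfur to silicon in the Lewis adduct of a silylene with a single thiol molecule, the second half of the insertion into the S-H bond, computed in the gas phase. The left-hand structure carries formal charges of opposite sign on two neighbouring atoms, and these charges cancel over the neutral molecule. S8 bears the positive charge and three bonds: one to the methyl carbon, one to H8 and one to Si2. Si2 bears the negative charge and also three bonds: one to S8, drawn single, and one to a ring carbon of each aryl group. Counting valence electrons leaves one lone pair on S8 and one lone pair on Si2. Each aryl group is a benzene ring with its bromine para to silicon, and the two groups are drawn alike. S8, with three different substituents and its lone pair, is drawn with a defined configuration. The reacting hydrogen is H8: the S8-H8 bond breaks and the Si2-H8 bond forms, in the same step. S8 and Si2 are directly bonded, so the atom that H8 leaves and the atom that H8 joins are neighbours. What is new in the product, `C[S:8][SiH:2](c1ccc(Br)cc1)c1ccc(Br)cc1`, is the Si2-H8 bond: Si2 now bears four substituents and S8 two, with two lone pairs, and neither atom carries a formal charge. B3LYP-D3(BJ)/def2-SVP for energies, geometries and harmonic frequencies alike, an ideal gas at 298.15 K and 1 atm; in this class one molecule passes through the saddle point, and barriers count from the reactant at its lowest located minimum. A Gibbs free energy of activation adds to the electronic barrier the changes in zero-point energy, thermal enthalpy and, times minus the temperature, entropy. A barrier of 11.4 kcal/mol in free energy stands beside this step's electronic barrier of 13.3 kcal/mol: the correction is -1.9 kcal/mol. -2.2 kcal/mol is the median correction over 141 of the class's steps, and -2.8 kcal/mol to -1.7 kcal/mol holds four in five of them; the step told here lies inside that range. The class's lesson for a further step: electronic barrier less 2.2 kcal/mol for the barrier in free energy; a margin of 0.6 kcal/mol covered at least four in five counted steps. Checked on this step itself: 11.1 kcal/mol from the rule, 11.4 kcal/mol from the calculation, a distance of 0.3 kcal/mol, inside the margin.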